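`C1COC[C@H](CC2([CH2:3][C@H:4]3[CH2:1][O:5][CH2:6][CH2:7][O:2]3)SCCCS2)O1`

Beside the ring you asked about, a methylene, C3, hangs on C4 and leads to a quaternary carbon inside a six-membered ring with two sulfurs, and that carbon also carries a second methylene and a second dioxane ring. The molecule is this: `C1COC[C@H](CC2([CH2:3][C@H:4]3[CH2:1][O:5][CH2:6][CH2:7][O:2]3)SCCCS2)O1`. No bond forms or breaks: this is a 1,4-dioxane ring passing out of its chair. The moving part is the ring C4-C1-O5-C6-C7-O2, and O2 bonds back to C4. In the chair, C3 on C4 is equatorial. The neural network potential OrbMol v2 produced both geometries and energies.

The forecaster read the ring as a six-membered ether whose two oxygens removed some of the hydrogen eclipsing that burdens cyclohexane, leaving real eclipsing cost only at the C1-C4 and C6-C7 bonds, and took the unsubstituted ring as the baseline. C3 looked comfortable at the start, and the forecaster judged that the twist-boat could keep it in a pseudo-equatorial seat, with no large new penalty beyond some disturbance of the gauche arrangement around C4-C3. If the flattening on the way up involved C4, however, the branched carbon would push C3 towards eclipsing with a hydrogen on C1 and a lone pair on O2 and add a little to the climb. The twist form also gave up the favourable alignment of the oxygen lone pairs with neighbouring axial carbon-hydrogen bonds. Attractive contacts from the neighbouring dioxane and sulfur ring might pay a little of this back in the more open form, though only slightly in the gas phase. The forecaster therefore committed to a barrier slightly above the parent ring's and an end point close to the parent's, slightly raised.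

The two minima are a chair and a twist-boat. The ring's puckering amplitude moves from 0.56 Å through 0.58 Å at the top to 0.74 Å. Gas-phase electronic energy is meant, measured from the first minimum, unless noted. The climb costs a barrier of 10.7 kcal/mol in electronic energy. The path was followed from a single initial conformer. The guess for the barrier in electronic energy, 10.6 kcal/mol, was 0.1 kcal/mol too low. The end lies 6.4 kcal/mol above the start in electronic energy. For the end minus the start in electronic energy the guess stood at 6.2 kcal/mol, 0.2 kcal/mol too low. Thermal terms give 10.7 kcal/mol as the free energy of activation at 298 K (low modes treated after Grimme). The free energy of the step at 298 K comes to 6.4 kcal/mol. The potential aims to copy ωB97M-V in def2-TZVPD. The twist-boat then faces a return barrier of 4.3 kcal/mol in electronic energy. Other ways out of this chair, and the other chair, were not computed.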